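Notes to self on the methoxide opening of the trifluoromethyl epoxide, `C[O-:8].FC(F)(F)[C@H]1[CH2:5][O:3]1>>C[O:8][CH2:5][C@H](C(F)(F)F)[O-:3]`. Reading the drawing: the nucleophile `C[O-:8]` carries its formal negative charge on O8. The epoxide `FC(F)(F)[C@H]1[CH2:5][O:3]1` is a three-membered ring of two carbons and O3. C5 is the methylene carbon of that ring, with only hydrogens beside its ring neighbours; the other ring carbon bears the trifluoromethyl group. In the step O8-C5 forms and C5-O3 breaks, which leaves the charge on O3 in `COC[C@@H]([O-])C(F)(F)F`, on the carbon next to the trifluoromethyl group.

What one would expect before any number. The forecaster reasoned that alkoxide openings of epoxides in a polar continuum should have a middling barrier. It reasoned that ring tension is released along the way, but that the nucleophile would have to shed some of its solvent shell. The forecaster thought the trifluoromethyl group should make the departing alkoxide a better leaving group and so trim the barrier somewhat. For the reaction energy, the forecaster argued that opening the ring, making an ether bond and moving the charge to a better stabilised alkoxide should release energy clearly.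

Convention before the numbers: energies are given in electronic energy at ωB97M-V/def2-TZVP//B3LYP-D3(BJ)/ma-def2-SVP (with p functions on hydrogen) in a conductor-like polarizable continuum model of methanol, unless something else is named, and a barrier is counted from the separated molecules; the geometries were optimised in that medium too. For the saddle point the calculation finds a 4.8 kcal/mol barrier in electronic energy above the separated molecules at ωB97M-V/def2-TZVP//B3LYP-D3(BJ)/ma-def2-SVP (with p functions on hydrogen) in a conductor-like polarizable continuum model of methanol. On that height, the blind forecast of 13.0 kcal/mol for the barrier in electronic energy above the separated molecules at ωB97M-V/def2-TZVP//B3LYP-D3(BJ)/ma-def2-SVP (with p functions on hydrogen) in a conductor-like polarizable continuum model of methanol was 8.2 kcal/mol too high. The whole step comes with a -41.2 kcal/mol reaction energy in electronic energy between the separate, relaxed molecules of the two sides at ωB97M-V/def2-TZVP//B3LYP-D3(BJ)/ma-def2-SVP (with p functions on hydrogen) in a conductor-like polarizable continuum model of methanol. The blind forecast of -28.0 kcal/mol for the reaction energy in electronic energy between the separate, relaxed molecules of the two sides at ωB97M-V/def2-TZVP//B3LYP-D3(BJ)/ma-def2-SVP (with p functions on hydrogen) in a conductor-like polarizable continuum model of methanol was 13.2 kcal/mol too high.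

Now the starting point of the count. The two partners form a complex on the way in, and from it the same saddle point stands at a 7.6 kcal/mol barrier in electronic energy above the complex of the two partners at ωB97M-V/def2-TZVP//B3LYP-D3(BJ)/ma-def2-SVP (with p functions on hydrogen) in a conductor-like polarizable continuum model of methanol. At the geometry's own level, counted from the complex of the two partners the barrier in electronic energy at B3LYP-D3(BJ)/ma-def2-SVP (with p functions on hydrogen) in a conductor-like polarizable continuum model of methanol is 1.8 kcal/mol higher than counted from the separated molecules. One caution: in a basis of this size each partner borrows the other's basis functions once the two are close, which lowers the complex and the transition state by a few kcal/mol against the separated molecules (basis-set superposition).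

Next, other levels on the same geometries: the barrier in electronic energy above the separated molecules in a conductor-like polarizable continuum model of methanol, always with the saddle point and the minima on both sides as optimised at B3LYP-D3(BJ)/ma-def2-SVP (with p functions on hydrogen), comes to 5.4 kcal/mol at B3LYP-D3(BJ)/ma-def2-SVP (with p functions on hydrogen), 7.4 kcal/mol at M06-2X/def2-TZVP, 4.8 kcal/mol at PBE0-D3(BJ)/def2-TZVP and 4.8 kcal/mol at ωB97M-V/def2-TZVP.

Finally the medium. With methanol as continuum, going from the gas phase to a conductor-like polarizable continuum model of methanol at B3LYP-D3(BJ)/ma-def2-SVP (with p functions on hydrogen), both on the geometries optimised in a conductor-like polarizable continuum model of methanol, in electronic energy, raises the barrier, counted from the separated molecules, by 23.5 kcal/mol. For dichloromethane, going from the gas phase to a conductor-like polarizable continuum model of dichloromethane at B3LYP-D3(BJ)/ma-def2-SVP (with p functions on hydrogen), both on the geometries optimised in a conductor-like polarizable continuum model of methanol, in electronic energy, raises the barrier, counted from the separated molecules, by 21.4 kcal/mol. And for water, going from the gas phase to a conductor-like polarizable continuum model of water at B3LYP-D3(BJ)/ma-def2-SVP (with p functions on hydrogen), both on the geometries optimised in a conductor-like polarizable continuum model of methanol, in electronic energy, raises the barrier, counted from the separated molecules, by 23.9 kcal/mol.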